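`C/[CH:5]=[N+:8](/C)[O-:9].CN(C)C(=O)[C:7]#[N:2]`

Two bonds have to be made, C5-N2 and O9-C7, in the reaction `C/[CH:5]=[N+:8](/C)[O-:9].CN(C)C(=O)[C:7]#[N:2]>>CN(C)C(=O)[C:7]1=[N:2][C@H:5](C)[N:8](C)[O:9]1`. The C5-N8 double bond of the drawing drops to a single bond, and the triple bond N2-C7 ends as a double bond. As drawn, from left to right, this step is a 1,3-dipolar cycloaddition of a nitrone to a nitrile.

A sceptic checks the drawing atom by atom. On the left, C5 carries one hydrogen and one methyl group and is doubly bonded to N8. N8 carries a methyl group of its own and a formal positive charge, and it is bonded to O9, which carries a formal negative charge. So C5, N8 and O9 form a chain of three atoms, and both ends of that chain take a new bond. In the other molecule, C7 is triply bonded to N2 and joined to the carbonyl carbon of the dimethylamide group, while N2 has no other neighbour. The labels say who meets whom: C5 goes to N2, and O9 goes to C7. The ring of the drawn product has five members. The formal charges on N8 and O9 are gone there, and N8 holds three single bonds. The dimethylamide group stays on C7, and the methyl group stays on C5.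

Now the numbers. Energies are given in electronic energy at B3LYP-D3(BJ)/def2-SVP in the gas phase, unless something else is named, and a barrier is counted from the complex of the two partners. By bond order is meant the Wiberg bond order in the IAO basis.

How far is C5 from N2 at a point on the climb, and how far is O9 from C7? At 24% of the stretch of the path in which the bonds change the electronic energy at B3LYP-D3(BJ)/def2-SVP in the gas phase is 13.2 kcal/mol above the complex of the two partners, with C5-N2 at 2.34 Å (bond order 0.12), O9-C7 at 2.23 Å (0.15).

Where along the stretch does the transition state lie? The transition state comes at 54% of the stretch of the path in which the bonds change. And by the bond orders of C5-N2 and O9-C7? The two forming bonds have made 41% of their change in bond order at the transition state, on average: by that measure (under 40% early, over 60% late) it is central; where it lies on the way, in per cent of the stretch, is another measure. The path runs in one stage.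

How high does the transition state stand? The calculation gives a barrier of 21.1 kcal/mol in electronic energy above the complex of the two partners at B3LYP-D3(BJ)/def2-SVP in the gas phase, and a barrier of 21.7 kcal/mol in electronic energy above the complex of the two partners at ωB97M-V/def2-TZVP//B3LYP-D3(BJ)/def2-SVP in the gas phase.

And where do C5-N2 and O9-C7 stand on the other side of the barrier? At 98% of the stretch of the path in which the bonds change the electronic energy at B3LYP-D3(BJ)/def2-SVP in the gas phase is 6.0 kcal/mol below the complex of the two partners, with C5-N2 at 1.51 Å (bond order 0.94), O9-C7 at 1.40 Å (1.00). The point at 98% of that stretch is not the path's end: its energy stands 5.3 kcal/mol above the minimum at the product end of the path. The calculation finds a reaction energy of -11.3 kcal/mol in electronic energy between the minima at the two ends of the path at B3LYP-D3(BJ)/def2-SVP in the gas phase.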